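`c1ccc([CH:5]=[N+:3]=[N-:8])cc1.C[C:6]#[C:4]c1ccoc1`

The bonds to account for are C5-C6 and N8-C4, both new, in `c1ccc([CH:5]=[N+:3]=[N-:8])cc1.C[C:6]#[C:4]c1ccoc1>>C[C:6]1=[C:4](c2ccoc2)[N:8]=[N:3][C@H:5]1c1ccccc1`. No bond is drawn as breaking. C5-N3 drops to a single bond, and C6-C4 goes from triple to double. The product carries a five-membered ring with two nitrogens and three carbons. In that ring C5 bears the phenyl group and a hydrogen, C4 the furan ring, and C6 the methyl group.

The step drawn here, read from left to right, is a 1,3-dipolar cycloaddition of a diazo compound to an alkyne.

How high is the saddle point on the way from these reactants to that ring? And what does "the barrier" mean, when one saddle point can be quoted as several numbers? Two things have to be named: the kind of energy, and the zero of the count.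

The setting, unless another is named: electronic energy, ωB97M-V/def2-TZVP//B3LYP-D3(BJ)/def2-SVP, the gas phase, with a barrier measured from the separated molecules. On that footing the calculation gives an 18.4 kcal/mol barrier at ωB97M-V/def2-TZVP//B3LYP-D3(BJ)/def2-SVP in the gas phase, in electronic energy, above the separated molecules.

What becomes of this number when the kind of energy changes, with the zero kept at the separated molecules? Next comes a 19.4 kcal/mol barrier at ωB97M-V/def2-TZVP//B3LYP-D3(BJ)/def2-SVP in the gas phase, in electronic energy with zero-point energy, above the separated molecules. Enthalpy brings a 19.0 kcal/mol barrier at ωB97M-V/def2-TZVP//B3LYP-D3(BJ)/def2-SVP in the gas phase, in enthalpy, above the separated molecules.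

The free energy of activation is the difference in Gibbs free energy between the saddle point and the starting state, the quantity that enters a rate constant.

The harmonic treatment gives a 30.8 kcal/mol barrier at ωB97M-V/def2-TZVP//B3LYP-D3(BJ)/def2-SVP in the gas phase, in free energy (harmonic, 1 atm), above the separated molecules. A change of standard state turns this into a 28.9 kcal/mol barrier at ωB97M-V/def2-TZVP//B3LYP-D3(BJ)/def2-SVP in the gas phase, in free energy (harmonic, 1 M), above the separated molecules. The treatment of the low modes then gives a 32.7 kcal/mol barrier at ωB97M-V/def2-TZVP//B3LYP-D3(BJ)/def2-SVP in the gas phase, in free energy (low modes after Grimme, 1 atm), above the separated molecules. With both choices made, the calculation arrives at a 30.8 kcal/mol barrier at ωB97M-V/def2-TZVP//B3LYP-D3(BJ)/def2-SVP in the gas phase, in free energy (low modes after Grimme, 1 M), above the separated molecules.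

Is the pair of separated molecules the one possible zero? The two partners also form a complex, a minimum at the reactant end of the path. Counted from that complex, the calculation finds a 23.6 kcal/mol barrier at ωB97M-V/def2-TZVP//B3LYP-D3(BJ)/def2-SVP in the gas phase, in electronic energy, above the complex of the two partners. The free-energy count from there comes out as a 24.5 kcal/mol barrier at ωB97M-V/def2-TZVP//B3LYP-D3(BJ)/def2-SVP in the gas phase, in free energy (low modes after Grimme, 1 M), above the complex of the two partners.

How far apart do the two zeros lie at the level of the geometries? Counted from the complex of the two partners the barrier in electronic energy at B3LYP-D3(BJ)/def2-SVP in the gas phase is 6.9 kcal/mol higher than counted from the separated molecules. Keep basis-set superposition in mind: with a double-zeta basis, partners that sit close use each other's basis functions, so the complex and the saddle point both come out a few kcal/mol too low relative to the separated molecules.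

Where does the step lead, once the ring is closed?

The path shows a -41.6 kcal/mol reaction energy at B3LYP-D3(BJ)/def2-SVP in the gas phase, in electronic energy, between the minima at the two ends of the path.

The step shows a -47.6 kcal/mol reaction energy at ωB97M-V/def2-TZVP//B3LYP-D3(BJ)/def2-SVP in the gas phase, in electronic energy, between the minima at the two ends of the path.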